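Start with me at the reactant end of the path and read what is drawn: `O=C1CC[N+:9](=[CH2:8])[N-:3]1.Fc1cccc([C:7]#[CH:2])c1>>O=C1CC[N:9]2[CH2:8][C:7](c3cccc(F)c3)=[CH:2][N:3]12`. The step drawn here, read from left to right, is a 1,3-dipolar cycloaddition of an azomethine imine to an alkyne. On the left you have a five-membered ring that holds a carbonyl group and two methylene groups. Its two nitrogens are bonded to each other. N9 carries a positive formal charge and a double bond out of the ring to the methylene end C8. N3 carries the negative formal charge and is bonded to the carbonyl carbon. C8, N9 and N3 form a chain of three atoms, and C8 and N3 are its two ends. On the right you have an alkyne: C2 bears the hydrogen and C7 bears the fluorophenyl ring.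

Now read the bonds off the drawing. Two bonds form, C8-C7 and N3-C2. C7 and C2 are the two ends of the triple bond, and each takes on a new neighbour: C8 for C7, N3 for C2. C8-N9 drops to a single bond. C7-C2 is triple in the alkyne and double in the product. The product as drawn has two five-membered rings that share one bond.

You need the ground rules for the numbers now: the setting, unless another is named: electronic energy, B3LYP-D3(BJ)/def2-SVP, the gas phase, with a barrier measured from the complex of the two partners. And for the bonds, charges are IAO charges and bond orders are Wiberg bond orders in the IAO basis. Take C8 and C7, and N3 and C2, as the atoms to watch; in the calculation, the point at 2% of the stretch of the path in which the bonds change has an electronic energy at B3LYP-D3(BJ)/def2-SVP in the gas phase of 7.7 kcal/mol above the complex of the two partners, with 2.78 Å for C8-C7 (bond order 0.05), 2.50 Å for N3-C2 (0.07).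

Where does the transition state lie? The transition state lies at 39% of the stretch of the path in which the bonds change. How high does it stand? The calculation gives a barrier of 15.4 kcal/mol in electronic energy above the complex of the two partners at B3LYP-D3(BJ)/def2-SVP in the gas phase. Beside it comes a barrier of 17.3 kcal/mol in electronic energy above the complex of the two partners at ωB97M-V/def2-TZVP//B3LYP-D3(BJ)/def2-SVP in the gas phase.

How far have the two forming bonds come there? At the transition state the two forming bonds stand, on average, at 30% of their change in bond order; under 40% counts as early and over 60% as late, so it is early; the per cent of the stretch measures something else, the place on the way. Which of the two, C8-C7 or N3-C2, has come further at that point? At the transition state, N3-C2 and C8-C7 are about equally far along. Do the two bonds change together or one after the other? Along the path C8-C7 and N3-C2 change together. Along the path the bonds change in one stage. Where does each reach the midpoint of its change? C8-C7 reaches half of its change at 52% of the stretch of the path in which the bonds change, and N3-C2 reaches half of its change at 54% of that stretch.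

Look again at C8-C7 and N3-C2; in the calculation, the point at 75% of the stretch of the path in which the bonds change has an electronic energy at B3LYP-D3(BJ)/def2-SVP in the gas phase of 12.7 kcal/mol below the complex of the two partners, with 1.77 Å for C8-C7 (bond order 0.83), 1.69 Å for N3-C2 (0.84). The point at 75% of that stretch is not the path's end: its energy stands 40.9 kcal/mol above the minimum at the product end of the path. The path as a whole has a reaction energy of -53.6 kcal/mol in electronic energy between the minima at the two ends of the path at B3LYP-D3(BJ)/def2-SVP in the gas phase.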